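Two bonds have to be made in `Clc1cccc([N:2]=[N+:8]=[N-:5])c1.C[C:3]1=[C:9](C)C(=O)OC1=O>>C[C@:3]12C(=O)OC(=O)[C@@:9]1(C)[N:5]=[N:8][N:2]2c1cccc(Cl)c1`: N2-C3 and N5-C9. N2 is the azide nitrogen that carries the chlorophenyl ring, and N5 is the terminal nitrogen of the azide. C3 and C9 are the two carbons of the double bond in the anhydride ring, and each of them bears a methyl group and a carbonyl group. C3-C9 drops to a single bond, and N2-N8 drops to a single bond. Both molecules stay whole, and no atom leaves.

As drawn, from left to right, this step is a 1,3-dipolar cycloaddition of an azide to an alkene. At the saddle point the reacting atoms form a ring of five atoms.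

How high does that saddle point stand, and how far does the number differ from level to level? The starting point is the level at which the structures were found. Here the level is B3LYP-D3(BJ)/def2-SVP in the gas phase, energies are told in electronic energy and a barrier is measured from the separated molecules, save where something else is named. The saddle point and the minima on both sides were optimised at this level, and every other level in this text is a single point on those geometries. The calculation gives a 14.0 kcal/mol barrier at B3LYP-D3(BJ)/def2-SVP in the gas phase, in electronic energy, above the separated molecules. The step as a whole carries a -17.5 kcal/mol reaction energy at B3LYP-D3(BJ)/def2-SVP in the gas phase, in electronic energy, between the separate, relaxed molecules of the two sides.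

Keep the basis set and take B3LYP/def2-SVP: what are the barrier and the reaction energy there? On those geometries the calculation has a 25.0 kcal/mol barrier at B3LYP/def2-SVP//B3LYP-D3(BJ)/def2-SVP in the gas phase, in electronic energy, above the separated molecules. For the two sides it has a -6.5 kcal/mol reaction energy at B3LYP/def2-SVP//B3LYP-D3(BJ)/def2-SVP in the gas phase, in electronic energy, between the separate, relaxed molecules of the two sides. Going from B3LYP-D3(BJ)/def2-SVP to B3LYP/def2-SVP//B3LYP-D3(BJ)/def2-SVP, in electronic energy in the gas phase, raises the barrier, counted from the separated molecules, by 11.0 kcal/mol.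

Now keep the method of the optimisation and change the basis set: what does B3LYP-D3(BJ)/def2-TZVP give? Here the saddle point stands at a 19.1 kcal/mol barrier at B3LYP-D3(BJ)/def2-TZVP//B3LYP-D3(BJ)/def2-SVP in the gas phase, in electronic energy, above the separated molecules. The two sides are separated by a -9.3 kcal/mol reaction energy at B3LYP-D3(BJ)/def2-TZVP//B3LYP-D3(BJ)/def2-SVP in the gas phase, in electronic energy, between the separate, relaxed molecules of the two sides. Going from B3LYP-D3(BJ)/def2-SVP to B3LYP-D3(BJ)/def2-TZVP//B3LYP-D3(BJ)/def2-SVP, in electronic energy in the gas phase, raises the barrier, counted from the separated molecules, by 5.1 kcal/mol.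

Next comes a different method, ωB97X-D/6-311+G(d,p): what stands there? On the same geometries the calculation yields a 19.2 kcal/mol barrier at ωB97X-D/6-311+G(d,p)//B3LYP-D3(BJ)/def2-SVP in the gas phase, in electronic energy, above the separated molecules. Its figure for the whole step is a -20.5 kcal/mol reaction energy at ωB97X-D/6-311+G(d,p)//B3LYP-D3(BJ)/def2-SVP in the gas phase, in electronic energy, between the separate, relaxed molecules of the two sides. Going from B3LYP-D3(BJ)/def2-SVP to ωB97X-D/6-311+G(d,p)//B3LYP-D3(BJ)/def2-SVP, in electronic energy in the gas phase, raises the barrier, counted from the separated molecules, by 5.2 kcal/mol.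

That leaves the same method in another basis set, ωB97X-D/def2-TZVP: what are the two numbers at this last level? The saddle point now comes with a 23.5 kcal/mol barrier at ωB97X-D/def2-TZVP//B3LYP-D3(BJ)/def2-SVP in the gas phase, in electronic energy, above the separated molecules. The step as drawn has a -16.1 kcal/mol reaction energy at ωB97X-D/def2-TZVP//B3LYP-D3(BJ)/def2-SVP in the gas phase, in electronic energy, between the separate, relaxed molecules of the two sides. Going from B3LYP-D3(BJ)/def2-SVP to ωB97X-D/def2-TZVP//B3LYP-D3(BJ)/def2-SVP, in electronic energy in the gas phase, raises the barrier, counted from the separated molecules, by 9.5 kcal/mol.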